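How do I read the barrier of the step in which hydrogen adds to this aldehyde group?

Look at the drawing before anything else: `NC(C=O)[CH:7]=[O:5].[H][H]>>NC(C=O)[CH2:7][OH:5]`. C7 is an aldehyde carbon, with O5 held by a double bond, one hydrogen of its own, and a single bond to the central carbon of the chain. That central carbon, next to the reacting site, bears an amino group, one hydrogen and a second aldehyde group. O5 carries nothing beyond its bond to C7. A carbon-hydrogen bond forms, a hydrogen-oxygen bond forms, a hydrogen-hydrogen bond breaks and a carbon-oxygen double bond becomes a single bond: this pattern the step shares with the other members of its class, steps that start from two molecules, all from a public data set, all recomputed at one level. The class takes in which changing bonds share an atom and leaves out all else in a structure; in size the members go up to 9 non-hydrogen atoms.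

The organic partner, `NC(C=O)[CH:7]=[O:5]`, is a three-carbon dialdehyde with the amino group on its middle carbon. The other molecule, `[H][H]`, is molecular hydrogen: Ha and Hb, joined by one single bond. Ha-Hb breaks. C7-Hb forms at the carbon end of the carbonyl group, O5-Ha forms at its oxygen end, and C7-O5 drops to a single bond. At the saddle point, C7, O5, Ha and Hb form a ring of four atoms. What is new in the product, `NC(C=O)[CH2:7][OH:5]`, is an alcohol group: C7 now bears two hydrogens and O5 bears Ha.

Measured from the separated molecules, the two barriers share one level, B3LYP-D3(BJ)/def2-SVP in the gas phase, which also gave geometries and harmonic frequencies; in this class two molecules meet at the saddle point. At absolute zero the vibrations still hold energy, the zero-point energy; its change up to the saddle point corrects the electronic barrier. +3.3 kcal/mol: that is the correction of this step, whose barrier is 65.9 kcal/mol in electronic energy and 69.2 kcal/mol with zero-point energy. 44 steps counted for the class: a median correction of +1.8 kcal/mol, four in five between +1.1 kcal/mol and +3.0 kcal/mol; this step's correction lies over that range. Adding 1.8 kcal/mol to the electronic barrier of each of these steps gave the one with zero-point energy to within 1.2 kcal/mol in at least four cases in five: the margin to keep. 65.9 kcal/mol plus 1.8 kcal/mol makes 67.7 kcal/mol; computed: 69.2 kcal/mol; the gap, 1.5 kcal/mol, lies outside the margin.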